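Which groups sit on the reacting atoms? In the four-membered ring of `CO[C:1]1=[CH:8][C@H:6](O[Si](C)(C)C)[C:2]1=O`, C2 carries the carbonyl oxygen and C1 beside it carries a methoxy group. C8 carries a hydrogen, and C6 carries a hydrogen and the silyloxy group. The reaction as drawn is `CO[C:1]1=[CH:8][C@H:6](O[Si](C)(C)C)[C:2]1=O>>CO[C:1](/[CH:8]=[CH:6]/O[Si](C)(C)C)=[C:2]=O`. As drawn, from left to right, this step is an electrocyclic ring opening of a cyclobutenone to a vinylketene. From the drawing, C2-C6 breaks, C2-C1 rises to a double bond, C8-C6 rises to a double bond, and C1-C8 drops to a single bond.

What might these groups do to the opening? The forecaster reasoned that the silyloxy oxygen on C6 would feed a lone pair into the developing orbital at C6 as C2-C6 stretched. That should lower the barrier relative to an unsubstituted cyclobutenone. Opening the four-membered ring was thought to favour the reaction strongly. The forecaster argued that the methoxy group on the terminal ketene carbon would work against the reaction energy. It expected the exchange of carbonyl and alkene for a ketene to cancel much of the gain from opening the ring. The forecaster thought that conjugation of the silyloxy alkene with the ketene would give some stabilization back.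

A sceptic asks what is being counted before asking how much. Barriers are counted from the reactant at its lowest located minimum; unless something else is named they are given in electronic energy, in the gas phase, at ωB97M-V/def2-TZVP//B3LYP-D3(BJ)/def2-SVP. How high, then, is the saddle point? The calculation finds a barrier in electronic energy above the reactant at its lowest located minimum at ωB97M-V/def2-TZVP//B3LYP-D3(BJ)/def2-SVP in the gas phase that comes to 30.1 kcal/mol. The blind forecast of 27.0 kcal/mol for the barrier in electronic energy above the reactant at its lowest located minimum at ωB97M-V/def2-TZVP//B3LYP-D3(BJ)/def2-SVP in the gas phase lies 3.1 kcal/mol under the calculated value.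

A bare electronic energy leaves vibration out of account. What does zero-point energy do to the figure? This kind of energy brings a barrier in electronic energy with zero-point energy above the reactant at its lowest located minimum at ωB97M-V/def2-TZVP//B3LYP-D3(BJ)/def2-SVP in the gas phase that comes to 28.4 kcal/mol. And what of the thermal terms? For enthalpy the climb comes out as a barrier in enthalpy above the reactant at its lowest located minimum at ωB97M-V/def2-TZVP//B3LYP-D3(BJ)/def2-SVP in the gas phase that comes to 28.4 kcal/mol.

The free energy of activation is the difference in Gibbs free energy between the saddle point and the reactant, the quantity that enters the rate constant of transition state theory. Here the calculation has a barrier in free energy (harmonic, 1 atm) above the reactant at its lowest located minimum at ωB97M-V/def2-TZVP//B3LYP-D3(BJ)/def2-SVP in the gas phase that comes to 28.4 kcal/mol. How much rests on the way the softest vibrations are handled? The other treatment yields a barrier in free energy (low modes after Grimme, 1 atm) above the reactant at its lowest located minimum at ωB97M-V/def2-TZVP//B3LYP-D3(BJ)/def2-SVP in the gas phase that comes to 28.3 kcal/mol. The standard state still has to be tested. The harmonic treatment then yields a barrier in free energy (harmonic, 1 M) above the reactant at its lowest located minimum at ωB97M-V/def2-TZVP//B3LYP-D3(BJ)/def2-SVP in the gas phase that comes to 28.4 kcal/mol. The low-mode treatment at that standard state gives a barrier in free energy (low modes after Grimme, 1 M) above the reactant at its lowest located minimum at ωB97M-V/def2-TZVP//B3LYP-D3(BJ)/def2-SVP in the gas phase that comes to 28.3 kcal/mol.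

Where does the step lead? The path ends with a reaction energy of 12.4 kcal/mol in electronic energy between the minima at the two ends of the path at ωB97M-V/def2-TZVP//B3LYP-D3(BJ)/def2-SVP in the gas phase. The geometry method gives a reaction energy of 9.6 kcal/mol in electronic energy between the minima at the two ends of the path at B3LYP-D3(BJ)/def2-SVP in the gas phase. The relaxed molecules show a reaction energy of 13.6 kcal/mol in electronic energy between the separate, relaxed molecules of the two sides at ωB97M-V/def2-TZVP//B3LYP-D3(BJ)/def2-SVP in the gas phase. The blind forecast of 3.0 kcal/mol for the reaction energy in electronic energy between the separate, relaxed molecules of the two sides at ωB97M-V/def2-TZVP//B3LYP-D3(BJ)/def2-SVP in the gas phase lies 10.6 kcal/mol under the calculated value.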